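I start with the drawing: `COC(OC)/[CH:3]=[CH:2]\[CH2:8][N:4]=[N+:5]=[N-:1]>>COC(OC)[C@@H:3]([CH:2]=[CH2:8])[N:1]=[N+:5]=[N-:4]`. C3 carries the dimethoxymethyl group and a double bond to C2. C2 is joined to C8, a methylene carbon. C8 holds the azide through N4. N5 is the middle nitrogen of that azide. N1 is its far end, and it stands apart from C3 in the reactant. In the product, C3 still has the dimethoxymethyl group, but it now also holds the azide, this time through N1. C8 has become the methylene end of a vinyl group on C3. N4 is now the far end of the azide. The chain stays open, and no ring appears in either drawing.

As drawn, from left to right, this step is a [3,3]-sigmatropic shift of an allylic azide (Winstein rearrangement).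

I write down the bond changes. N1-C3 forms. N4-C8 breaks. C2-C3 drops to a single bond. C8-C2 rises to a double bond. That is the whole change in the carbon skeleton, and I can read all of it from the two structures. The drawing tells me nothing about energy.

I need a convention for the energies: the level is B3LYP-D3(BJ)/def2-SVP in the gas phase, the energies are given in electronic energy and a barrier is counted from the reactant at its lowest located minimum, unless something else is named. The saddle point and the minima on both sides were optimised at B3LYP-D3(BJ)/def2-SVP. Every other level is a single point on those structures. How high is the saddle point at each level? What separates the two ends of the step? How far does each barrier stand from the value at the level of the geometry?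

I begin with the barriers. My starting figure is a barrier that comes to 26.1 kcal/mol above the reactant at its lowest located minimum, in electronic energy at B3LYP-D3(BJ)/def2-SVP in the gas phase. The next calculation has a barrier that comes to 24.1 kcal/mol above the reactant at its lowest located minimum, in electronic energy at B3LYP-D3(BJ)/def2-TZVP//B3LYP-D3(BJ)/def2-SVP in the gas phase. I turn to another name and find a barrier that comes to 26.9 kcal/mol above the reactant at its lowest located minimum, in electronic energy at PBE0-D3(BJ)/def2-TZVP//B3LYP-D3(BJ)/def2-SVP in the gas phase. The fourth entry is a barrier that comes to 32.3 kcal/mol above the reactant at its lowest located minimum, in electronic energy at ωB97X-D/def2-SVP//B3LYP-D3(BJ)/def2-SVP in the gas phase. My list closes with a barrier that comes to 27.7 kcal/mol above the reactant at its lowest located minimum, in electronic energy at M06-2X/6-31G(d)//B3LYP-D3(BJ)/def2-SVP in the gas phase.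

Now I look at the two ends of the step. I open with a 0.1 kcal/mol reaction energy between the reactant and the product, each at its lowest located minimum, in electronic energy at B3LYP-D3(BJ)/def2-SVP in the gas phase. Next I write a 0.8 kcal/mol reaction energy between the reactant and the product, each at its lowest located minimum, in electronic energy at B3LYP-D3(BJ)/def2-TZVP//B3LYP-D3(BJ)/def2-SVP in the gas phase. The third line holds a 0.9 kcal/mol reaction energy between the reactant and the product, each at its lowest located minimum, in electronic energy at PBE0-D3(BJ)/def2-TZVP//B3LYP-D3(BJ)/def2-SVP in the gas phase. After it I note a 0.2 kcal/mol reaction energy between the reactant and the product, each at its lowest located minimum, in electronic energy at ωB97X-D/def2-SVP//B3LYP-D3(BJ)/def2-SVP in the gas phase. The last line holds a 0.5 kcal/mol reaction energy between the reactant and the product, each at its lowest located minimum, in electronic energy at M06-2X/6-31G(d)//B3LYP-D3(BJ)/def2-SVP in the gas phase.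

Now I set each barrier beside the value at the level of the geometry, keeping the same order. In electronic energy in the gas phase, the change from B3LYP-D3(BJ)/def2-SVP to B3LYP-D3(BJ)/def2-TZVP//B3LYP-D3(BJ)/def2-SVP lowers the barrier, counted from the reactant at its lowest located minimum, by 2.0 kcal/mol. On to the third name. In electronic energy in the gas phase, the change from B3LYP-D3(BJ)/def2-SVP to PBE0-D3(BJ)/def2-TZVP//B3LYP-D3(BJ)/def2-SVP moves the barrier, counted from the reactant at its lowest located minimum, by 0.8 kcal/mol: the two values count as about the same. I take the fourth. In electronic energy in the gas phase, the change from B3LYP-D3(BJ)/def2-SVP to ωB97X-D/def2-SVP//B3LYP-D3(BJ)/def2-SVP raises the barrier, counted from the reactant at its lowest located minimum, by 6.2 kcal/mol. One remains. In electronic energy in the gas phase, the change from B3LYP-D3(BJ)/def2-SVP to M06-2X/6-31G(d)//B3LYP-D3(BJ)/def2-SVP raises the barrier, counted from the reactant at its lowest located minimum, by 1.6 kcal/mol.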